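`CN(C)[C@H]1C[C@@H:7]2[C:4](=O)[O:3][C@H:2]1[CH:1]=[CH:9]2`

Which bonds change when this bicycle gives up carbon dioxide, and what margin should I keep on a computed number for a step like it?

Start with the drawing, where a dimethylamino group sits on the ring carbon next to C2: `CN(C)[C@H]1C[C@@H:7]2[C:4](=O)[O:3][C@H:2]1[CH:1]=[CH:9]2>>O=[C:4]=[O:3].CN(C)[C@H]1C[CH:7]=[CH:9][CH:1]=[CH:2]1`. As drawn, from left to right, this step is a retro-Diels-Alder loss of carbon dioxide from the bicyclic adduct of a 2-pyrone and an alkene.

On the left stands one molecule, a bicycle with C2 and C7 as its bridgeheads, each carrying one hydrogen. Three bridges of two atoms join these carbons. One is the lactone bridge: C4 is bonded to C7, carries the carbonyl oxygen and is joined through O3 to C2. Another is the double bond between C1 and C9, with C1 bonded to C2 and C9 bonded to C7; each of these alkene carbons carries one hydrogen. The third is the carbon with the dimethylamino group, bonded to C2, and a methylene group, bonded to C7. On the right stand two molecules. One is carbon dioxide, built from C4, O3 and the carbonyl oxygen. The other is a cyclohexadiene bearing the dimethylamino group. Two bonds are gone, C7-C4 and C2-O3. C7-C9 rises to a double bond, as do C1-C2 and O3-C4, and C9-C1 drops to a single bond.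

Each reaction energy is taken between the separate, relaxed molecules of the two sides; the two levels differ in how the energy is computed, not in the structures: the geometries are those of B3LYP-D3(BJ)/def2-SVP; all energies are electronic energies in the gas phase. This step's reaction energy reads -9.4 kcal/mol at B3LYP/def2-SVP and -4.0 kcal/mol at B3LYP-D3(BJ)/def2-SVP: the reaction energy shifts by +5.4 kcal/mol. Among the 384 steps counted for this class, the shift has a median of +6.2 kcal/mol, eight of ten from +5.5 kcal/mol to +7.2 kcal/mol; this step, one of those counted, lies under that span. For a further step in this class, add 6.2 kcal/mol to the value at B3LYP/def2-SVP, and the result estimates that step's reaction energy at B3LYP-D3(BJ)/def2-SVP, usually to within 1.0 kcal/mol (how far that span reaches from its median); that margin is on the change of level alone. Applied to this step, the rule turns -9.4 kcal/mol into -3.2 kcal/mol (plus 6.2 kcal/mol); at B3LYP-D3(BJ)/def2-SVP the calculation gives -4.0 kcal/mol, 0.8 kcal/mol away, inside the margin; since the margin is the span's longer side, a step beyond the end nearer the median can still lie inside it.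

How often such an estimate holds was counted on some computed cases of the class; for further cases it may hold less often.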